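I start with what sits on the atoms that react in `Fc1ccc([C:6]#[N+:4][O-:5])cc1.C[C:7]#[C:9]C(F)(F)F>>C[c:7]1[o:5][n:4][c:6](-c2ccc(F)cc2)[c:9]1C(F)(F)F`. On the left-hand molecule, C6 carries a fluorophenyl ring, with the fluorine opposite the point of attachment, and C6 is triple-bonded to N4. N4 has the formal plus charge and is bonded to O5, which has the formal minus charge and nothing else on it. On the other molecule, C7 and C9 are the two ends of a triple bond: C7 carries a methyl group, and C9 carries a trifluoromethyl group. Neither of these two carbons has a hydrogen on it, and the two ends are plainly different, so the drawing has to say which way round they join.

The step drawn here, read from left to right, is a 1,3-dipolar cycloaddition of a nitrile oxide to an alkyne.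

The drawing gives the way round. C6-C9 forms, so the carbon with the fluorophenyl ring ends up bonded to the carbon with the trifluoromethyl group. O5-C7 is the other new bond, so O5 ends up next to the carbon with the methyl group. That closes a five-membered ring of O5, N4, C6, C9 and C7, and N4 stays bonded to both C6 and O5. The formal charges of the left-hand molecule are gone in the drawn product. What I want from the calculation is the place of the transition state and the height of the barrier.

Unless something else is named, an energy here is an electronic energy at B3LYP-D3(BJ)/def2-SVP in the gas phase, and a barrier is counted from the complex of the two partners. Bond orders are Wiberg bond orders in the IAO basis.

The atoms to watch are the two pairs that end up bonded, C6 with C9 and O5 with C7: at 25% of the stretch of the path in which the bonds change the electronic energy at B3LYP-D3(BJ)/def2-SVP in the gas phase is 15.6 kcal/mol above the complex of the two partners, with C6-C9 at 2.29 Å (bond order 0.22), O5-C7 at 2.27 Å (0.20).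

Where does the transition state lie? The transition state lies at 26% of the stretch of the path in which the bonds change. How far have the bond changes come there? Judged by how far the bond changes have come at the transition state, 19% on average (under 40% early, over 60% late), the transition state is early; the per cent of the stretch says where it lies on the way, which is another measure.

How high is the barrier? The calculation finds a barrier in electronic energy above the complex of the two partners at B3LYP-D3(BJ)/def2-SVP in the gas phase that comes to 15.6 kcal/mol. Beside it stands a barrier in electronic energy above the complex of the two partners at ωB97M-V/def2-TZVP//B3LYP-D3(BJ)/def2-SVP in the gas phase that comes to 17.3 kcal/mol.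

Along the path the bonds change in one stage. Past the transition state, what do C6-C9 and O5-C7 look like? At 48% of the stretch of the path in which the bonds change the electronic energy at B3LYP-D3(BJ)/def2-SVP in the gas phase is 8.0 kcal/mol above the complex of the two partners, with C6-C9 at 2.00 Å (bond order 0.56), O5-C7 at 2.03 Å (0.47).

At 48% of that stretch the path is not yet at its end: the energy there lies 84.0 kcal/mol above the minimum at the product end of the path. The whole step comes out with a -76.0 kcal/mol reaction energy in electronic energy between the minima at the two ends of the path at B3LYP-D3(BJ)/def2-SVP in the gas phase.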